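In `Cl[C:9]1=[CH:4][CH:1]=[CH:8]CC1.CC(=O)[C:3]#[CH:7]>>CC(=O)[C:3]1=[CH:7][C@@H:8]2CC[C@@:9]1(Cl)[CH:4]=[CH:1]2`, a chlorine atom sits on C9 and a hydrogen on C8, the two ends of the diene C9, C4, C1, C8. The inner carbons C4 and C1 carry one hydrogen each. An acetyl group sits on the alkyne carbon C3, with its carbonyl carbon joined directly to C3, and a hydrogen sits on the neighbouring alkyne carbon C7. Two methylene groups tie C8 to C9, and the diene lies in a six-membered ring. The new bonds C9-C3 and C8-C7 close a new six-membered ring of C9, C4, C1, C8, C7 and C3. C4-C1 rises to a double bond, C9-C4 and C1-C8 drop to single bonds, and the triple bond C3-C7 is drawn double in the product. In the drawn product, three bridges link C8 and C9: the two methylene groups, the pair C1 and C4, and the pair C7 and C3. Chlorine stays on C9 and the acetyl group stays on C3.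

As drawn, from left to right, this step is a Diels-Alder reaction with an alkyne as the dienophile. Turning an acyl group about its bond to the alkyne carbon can give more than one saddle point, and only one of them is given here, so its barrier is not shown to be the lowest; in a check of twelve reactions of ester and ketone alkynes (b3lyp-d3bj with def2-svp, three starts each, one group turned) two or three were found, the next about as high as the lowest on ten.

One would expect the ring to hold the diene in the reactive shape, with no conformational penalty to pay. The forecaster reasoned that this would keep the barrier lower than for an open-chain diene. It reasoned that the conjugated ketone would lower the empty orbital of the alkyne and would make it a good electron-poor partner. The forecaster judged that the chlorine on C9 would leave the diene neither strongly activated nor deactivated. The forecaster assumed that an alkyne would react somewhat more slowly than a comparable alkene. For the reaction energy, the forecaster reasoned that two pi bonds would be traded for two new sigma bonds. Two double bonds were expected to remain in the bicyclic product, and that exchange should release energy.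

The question now is how high the saddle point lies. What follows is electronic energy at ωB97M-V/def2-TZVP on geometries from B3LYP-D3(BJ)/def2-SVP in the gas phase, with each barrier counted from the separated molecules, wherever nothing else is named. The calculation places the saddle point at a barrier of 18.1 kcal/mol in electronic energy above the separated molecules at ωB97M-V/def2-TZVP//B3LYP-D3(BJ)/def2-SVP in the gas phase. The blind forecast of 22.0 kcal/mol for the barrier in electronic energy above the separated molecules at ωB97M-V/def2-TZVP//B3LYP-D3(BJ)/def2-SVP in the gas phase turned out 3.9 kcal/mol too high.

Zero-point energy is the next term, and with it the saddle point stands at a barrier of 19.4 kcal/mol in electronic energy with zero-point energy above the separated molecules at ωB97M-V/def2-TZVP//B3LYP-D3(BJ)/def2-SVP in the gas phase. Enthalpy comes next, with a barrier of 18.9 kcal/mol in enthalpy above the separated molecules at ωB97M-V/def2-TZVP//B3LYP-D3(BJ)/def2-SVP in the gas phase. The barrier, counted from the separated molecules, moves by 0.8 kcal/mol when enthalpy takes the place of electronic energy at B3LYP-D3(BJ)/def2-SVP in the gas phase: the two values count as about the same. Free energy follows, with a barrier of 32.6 kcal/mol in free energy (harmonic, 1 atm) above the separated molecules at ωB97M-V/def2-TZVP//B3LYP-D3(BJ)/def2-SVP in the gas phase. The barrier, counted from the separated molecules, rises by 14.5 kcal/mol when free energy (harmonic, 1 atm) takes the place of electronic energy at B3LYP-D3(BJ)/def2-SVP in the gas phase. The treatment of the low modes is the next choice, and it yields a barrier of 33.2 kcal/mol in free energy (low modes after Grimme, 1 atm) above the separated molecules at ωB97M-V/def2-TZVP//B3LYP-D3(BJ)/def2-SVP in the gas phase.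

The standard state used for dissolved molecules refers every species to a fixed molar concentration in place of a fixed pressure. On that scale the harmonic treatment yields a barrier of 30.7 kcal/mol in free energy (harmonic, 1 M) above the separated molecules at ωB97M-V/def2-TZVP//B3LYP-D3(BJ)/def2-SVP in the gas phase. The low-mode treatment then gives a barrier of 31.3 kcal/mol in free energy (low modes after Grimme, 1 M) above the separated molecules at ωB97M-V/def2-TZVP//B3LYP-D3(BJ)/def2-SVP in the gas phase.

The path closes with a reaction energy of -42.6 kcal/mol in electronic energy between the minima at the two ends of the path at B3LYP-D3(BJ)/def2-SVP in the gas phase. Its two ends show a reaction energy of -44.9 kcal/mol in electronic energy between the minima at the two ends of the path at ωB97M-V/def2-TZVP//B3LYP-D3(BJ)/def2-SVP in the gas phase. The separate molecules give a reaction energy of -50.2 kcal/mol in electronic energy between the separate, relaxed molecules of the two sides at ωB97M-V/def2-TZVP//B3LYP-D3(BJ)/def2-SVP in the gas phase. The blind forecast of -40.0 kcal/mol for the reaction energy in electronic energy between the separate, relaxed molecules of the two sides at ωB97M-V/def2-TZVP//B3LYP-D3(BJ)/def2-SVP in the gas phase turned out 10.2 kcal/mol too high.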